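The forecaster could see the drawn structures, the list of bonds that change and the setting that was asked for. It could see no number of the calculation: no energy and no length. The reaction as drawn is `COc1cc(N)c(Cl)cc1C(=O)N[C@H]1CC[N@@H+:9]([C@:2](Oc2ccccc2)(OC(C)(C)C)[O-:1])[C@H](C)[C@@]12CC[C@H]2C.c1[nH:5][c:8](=[O:3])ccc1>>c1(c(cc(C(=O)N[C@H]2CC[N:9]([C@@:2](OC(C)(C)C)(Oc3ccccc3)[OH:1])[C@@H]([C@]23[C@H](C)CC3)C)c(OC)c1)Cl)N.[OH:3][c:8]1[n:5]cccc1`.

The drawing shows a proton relay by way of 2-pyridone that turns a zwitterionic tetrahedral adduct into the neutral one.

What do the drawings themselves say? In the substrate C2 carries three oxygens: O1, which bears a negative charge, a phenoxy oxygen and a tert-butoxy oxygen. C2 is also bonded to N9, a ring nitrogen in a six-membered ring, and N9 bears H9 and a positive charge. In the pyridone N5 bears H5, and O3 is double-bonded to C8. Four bonds change as drawn: O1-H5 and H9-O3 form, while N9-H9 and N5-H5 break. In the products N9 is neutral, the former H5 sits on O1 and the former H9 sits on O3.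

How high should the barrier be? The forecaster reasoned that two adjacent, unscreened charges should make the substrate very unstable. The forecaster argued that neutralising them should release far more energy than the pyridone would lose by tautomerising. The step should then be strongly downhill, with an early transition state and a small barrier. The forecaster assumed that the reactant should hold N5-H5 stretched towards O1 and N9-H9 stretched towards O3. Only a compression of the heavy atoms of the relay ring should be needed.

Where should H5 stand at the transition state? The forecaster expected the alkoxide to pull H5 strongly. The forecaster pictured H5 roughly mid-flight, with N5 closer to it than O1.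

Now the energies. OrbMol v2 (a neural network potential) produced both geometries and energies. Counting starts at the starting minimum, in gas-phase electronic energy, unless said otherwise; in that minimum the molecules form one complex.

The calculation arrives at a barrier that comes to 7.6 kcal/mol. The blind guess of 3.5 kcal/mol for the barrier ended up 4.1 kcal/mol too low. For the step as a whole, the computed energies give a reaction energy that comes to 2.3 kcal/mol from start to end of the path, the products lying together as one complex. At this level, from complex to complex, the step is uphill, so the guess of a strongly downhill step did not hold. The path began from one initial conformer.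

What of H9, the proton between N9 and O3? The reactant has an N9-H9 separation of 1.04 Å at the path's start. The saddle point has N9-H9 of length 1.19 Å at the saddle, and there the optimised structure also shows H9-O3 at 1.32 Å at the saddle point. The product has H9-O3 of length 1.00 Å at the path's product end.

How far have the bonds changed at the saddle point? Wiberg bond orders were taken from GFN2-xTB. For the two bonds to H9, the structure carries an N9-H9 bond order of 0.54 in the transition state and an H9-O3 bond order of 0.34. The two bonds between heavy atoms show a C2-O1 bond order of 1.08 and an O3-C8 bond order of 1.31.

That leaves H5, the proton between N5 and O1. Its two bonds at the saddle point carry an N5-H5 bond order of 0.19 and an O1-H5 bond order of 0.67.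

The lengths come next. The reactant has N5-H5 measuring 1.04 Å at the reactant end of the path. The saddle point has N5-H5 of length 1.55 Å in the transition state. The guess of 1.20 Å for N5-H5 turned out 0.35 Å too short.

On the oxygen side of this proton, the product has O1-H5 of length 0.99 Å at the path's end. The saddle point has an O1-H5 separation of 1.05 Å in the transition state. The forecast of 1.35 Å for O1-H5 lay 0.30 Å too long. The potential approximates ωB97M-V/def2-TZVPD. A fit to DFT on like steps lowered the energy of the saddle point by three tenths of a kcal/mol.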